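Both paths start from the same two molecules, the alkyne `[CH:6]#[C:3]C(OC)OC` and `C[S:9][OH:7]`, and each path is a single reaction step. What has to be known before anything else is where the atoms go. In both paths O7-H7 breaks, S9 bonds to one carbon of the triple bond, and H7 goes to the other carbon, while O7 stays on sulfur. In both drawings C3-C6 goes from a triple to a double bond, and O7-S9 from a single to a double bond. Each path has the same count: two bonds form and one breaks.

The fork lies in which alkyne carbon takes which atom. C3 bears the substituent with its two methoxy groups, and C6 bears a hydrogen. One path makes C3-S9 and C6-H7: `COC(OC)[C:3]#[CH:6].C[S:9][OH:7]>>COC(OC)[C:3](=[CH2:6])[S@@:9](C)=[O:7]`. It leaves `[CH2:6]=[C:3](C(OC)OC)[S@@:9](C)=[O:7]`, with sulfur and the substituent on one alkene carbon and a terminal methylene group at C6. The other path makes C6-S9 and C3-H7: `COC(OC)[C:3]#[CH:6].C[S:9][OH:7]>>COC(OC)/[CH:3]=[CH:6]/[S@@:9](C)=[O:7]`. It leaves `COC(/[CH:3]=[CH:6]/[S@@:9](C)=[O:7])OC`, with sulfur on C6 and the substituent on C3.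

The drawings fix the atoms and settle nothing else. How far has each bond come at each transition state? How high is each barrier? What sets the two transition states apart?

Progress needs a yardstick: by bond order is meant the Wiberg bond order in the IAO basis, at B3LYP-D3(BJ)/def2-SVP. Take the C3-S9 path, and ask how far its new bonds have come at the saddle point. C3-S9 has made 45% of its change in bond order at the transition state of the sulfur at more substituted carbon path, and C6-H7 has made 26% of its change in bond order. Does the bond that breaks alter the overall figure? The three forming and breaking bonds have made 33% of their change in bond order on average.

Now the same questions go to the C6-S9 path. C6-S9 has made 49% of its change in bond order at the transition state of the sulfur at less substituted carbon path, and C3-H7 has made 35% of its change in bond order. And the overall figure? The three forming and breaking bonds have made 38% of their change in bond order on average.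

Shares of bond change are one thing, and a barrier is another. A sceptic wants the terms of any energy fixed ahead of the energy itself: unless the sentence names something else, read every energy as electronic energy at ωB97M-V/def2-TZVP on geometries from B3LYP-D3(BJ)/def2-SVP in the gas phase and every barrier as measured from the separated molecules. How high, then, are the two barriers? From the sulfur at more substituted carbon path to the sulfur at less substituted carbon path the barrier in electronic energy above the separated molecules at ωB97M-V/def2-TZVP//B3LYP-D3(BJ)/def2-SVP in the gas phase goes up by 3.6 kcal/mol, from 8.8 kcal/mol to 12.4 kcal/mol. On those two numbers, the sulfur at more substituted carbon path is favoured over the sulfur at less substituted carbon path, of the paths computed.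

A gap in energy still leaves open what differs at the two saddle points. Where do they stand along their paths? The transition state is early in both paths. What do they share in the way their bonds change? Here the calculation finds that the two paths are about the same in the share of its change in bond order that O7-H7 has made and the synchronicity, all at the transition state.

The differences have to be sought inside each transition state. How do the bonds rank in the C3-S9 transition state? At the transition state of the sulfur at more substituted carbon path, C3-S9 is further along than O7-H7, and at the transition state of the sulfur at more substituted carbon path, C3-S9 is further along than C6-H7. What of the two bonds to H7? O7-H7 and C6-H7 are about equally far along at the transition state of the sulfur at more substituted carbon path.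

The same two checks go to the C6-S9 transition state. For the two bonds to H7, at the transition state of the sulfur at less substituted carbon path, C3-H7 and O7-H7 are about equally far along. And for the new bond to sulfur, at the transition state of the sulfur at less substituted carbon path, O7-H7 is less advanced than C6-S9.

Do the two products lie apart as well? The reaction energy in electronic energy between the separate, relaxed molecules of the two sides at ωB97M-V/def2-TZVP//B3LYP-D3(BJ)/def2-SVP in the gas phase on the sulfur at more substituted carbon path, -34.8 kcal/mol, is lower than that on the sulfur at less substituted carbon path, -33.5 kcal/mol. One test remains, on the method behind the geometries: the barrier in electronic energy above the separated molecules at B3LYP-D3(BJ)/def2-SVP in the gas phase on the sulfur at less substituted carbon path, 6.7 kcal/mol, is higher than that on the sulfur at more substituted carbon path, 2.2 kcal/mol.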